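We start where the forecaster started, with the structures on the board: `Br[C:7]([CH:9]=[CH2:2])=[CH2:8].O=C/[CH:1]=[CH:3]/c1ccco1>>O=C[C@H:1]1[CH2:2][CH:9]=[C:7](Br)[CH2:8][C@@H:3]1c1ccco1`. The step drawn here, read from left to right, is a Diels-Alder reaction. Partner A is `[CH2:2]=[CH:9][C:7](=[CH2:8])Br`, which bears C2, C7, C8 and C9, and partner B is `O=C/[CH:1]=[CH:3]/c1ccco1`, which bears C1 and C3. Let us read the drawing slowly before anything else. Two bonds must form, C2-C1 and C8-C3. C9-C7 rises to a double bond, and C2-C9, C7-C8 and C1-C3 each drop to a single bond. In the product a six-membered carbon ring carries the formyl group on C1, the furyl ring on C3 and the bromine on C7.

The forecaster thought of the aldehyde group at the very start. It reasoned that conjugation with C1 and C3 would make partner B the acceptor and partner A the donor. The forecaster expected the furyl group on C3 to give electron density back into that double bond. That donation should make the step somewhat slower than with the same aldehyde lacking the furyl group. To the forecaster the bromine on C7 was a weak perturbation of partner A. The forecaster concluded with one figure for the barrier in electronic energy.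

The two new bonds were expected to be unequal. The forecaster reasoned that C3 would be the more electrophilic end of partner B and that C8 would be the richer end of partner A. It expected C8-C3 to be the shorter of the pair. The forecaster argued that the furyl group on C3 would keep the difference moderate. The forecaster pictured a ring clearly closing and a partner A partly flattened toward the product. It concluded that the transition state would lie in the central region between reactants and product.

With all that on the board, we turn to the calculation. The path we are looking at is the exo one, with the formyl group as the reference group, in its s-cis form, and the reacting atoms form a ring of six atoms. The saddle point carries a single imaginary frequency of 471i cm-1. Along the path the bonds change in one stage.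

Now the lengths, one bond at a time. The optimised structure has C2-C1 at 2.31 Å at the transition state. The forecast of 2.45 Å for C2-C1 came out 0.14 Å too long, which counts as a hit. The other new bond comes out in the calculation as C8-C3 at 2.14 Å. The forecast of 2.20 Å for C8-C3 came out 0.06 Å too long, which counts as a hit. For scale, the finished ring has C2-C1 at 1.55 Å at the product end of the path and C8-C3 at 1.56 Å.

We want a second measure of the bonds on the board, and here is its convention: the charges are IAO charges and the bond orders are of Wiberg's kind, in the IAO basis, at B3LYP-D3(BJ)/def2-SVP. The new bonds stand at a C2-C1 bond order of 0.33 at the transition state and a C8-C3 bond order of 0.41. C2-C1 has covered 34% of the way to its product bond order, and C8-C3 has covered 42% of the way to its product bond order. The two forming bonds have made 38% of their change in bond order on average. The computed structure also has a synchronicity of 0.89 at the transition state. And the old framework? Within partner A we read a C9-C7 bond order of 1.37 at the transition state, a C2-C9 bond order of 1.51 and a C7-C8 bond order of 1.43. On partner B we read a C1-C3 bond order of 1.34. Where on the path does all of this leave the saddle point? The blind forecast that the transition state would be central does not hold: the saddle point is early.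

We come to the energies, and we agree on how to read them: unless the sentence names something else, read every energy as electronic energy at ωB97M-V/def2-TZVP on geometries from B3LYP-D3(BJ)/def2-SVP in the gas phase and every barrier as measured from the separated molecules. What does it cost to bring the partners into shape? The electronic distortion energy of partner A at B3LYP-D3(BJ)/def2-SVP in the gas phase, 21.2 kcal/mol, is larger than that of partner B, 12.2 kcal/mol. Once distorted, the two partners meet with an electronic interaction energy of -21.3 kcal/mol between the two distorted partners at the transition state at B3LYP-D3(BJ)/def2-SVP in the gas phase. Across the whole step the calculation has a reaction energy that comes to -42.2 kcal/mol between the separate, relaxed molecules of the two sides, in electronic energy at ωB97M-V/def2-TZVP//B3LYP-D3(BJ)/def2-SVP in the gas phase. That leaves the height of the climb itself. One set of structures, the saddle point and the minima on both sides as optimised at B3LYP-D3(BJ)/def2-SVP, gives a barrier in electronic energy above the separated molecules in the gas phase of 12.2 kcal/mol at B3LYP-D3(BJ)/def2-SVP, 18.1 kcal/mol at M06-2X/def2-TZVP, 14.2 kcal/mol at PBE0-D3(BJ)/def2-TZVP, 20.1 kcal/mol at ωB97X-D/def2-TZVP and 18.3 kcal/mol at ωB97M-V/def2-TZVP. The blind forecast of 20.5 kcal/mol for the barrier in electronic energy above the separated molecules at ωB97M-V/def2-TZVP//B3LYP-D3(BJ)/def2-SVP in the gas phase came out 2.2 kcal/mol too high.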